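Groups first, read off the drawing: `CC(=O)[N-:6]/[N+:8](C)=[N:2]/C.C/[CH:5]=[CH:7]/CC#N>>CC(=O)[N:6]1[N:8](C)[N:2](C)[C@@H:5](C)[C@@H:7]1CC#N`. The step drawn here, read from left to right, is a 1,3-dipolar cycloaddition of an azimine to an alkene. On the azimine, N6 carries the formal negative charge and an acetyl group, the middle nitrogen N8 carries the formal positive charge and a methyl, and N2 carries a methyl and is drawn double-bonded to N8. On the alkene, C5 bears a methyl and C7 bears a methylene that ends in the cyano group, and these two substituents are drawn trans across C5-C7. Two bonds form: N2-C5, which joins the methyl-bearing nitrogen to the methyl-bearing carbon, and N6-C7, which joins the acetyl-bearing nitrogen to the carbon with the side chain. N2-N8 drops to a single bond, and C5-C7 drops to a single bond. The product is a five-membered ring of three nitrogens in a row and two carbons, and it carries no formal charge. C5 and C7 are stereocentres in the product, each with one hydrogen. Every barrier is taken from the separated molecules; no structure was relaxed in a solvent model: each such model acts on the gas-phase geometries as they are; one level serves throughout, B3LYP-D3(BJ)/def2-SVP, and the energies are electronic. This step's barrier is 5.5 kcal/mol in the gas phase and 10.2 kcal/mol in a conductor-like polarizable continuum model of acetonitrile: a change of +4.7 kcal/mol. In the class as counted, 203 steps, a median shift of +4.1 kcal/mol is found, and a span of +1.7 kcal/mol to +6.3 kcal/mol for eight of ten; this step belongs to those counted and lies within that span. When a further step of the class is taken up, the barrier in the gas phase plus 4.1 kcal/mol serves as the estimate of the one in the conductor-like model of acetonitrile, plus or minus 2.4 kcal/mol (so far does the span reach from its median); the margin speaks of the shift alone and leaves open whether the continuum model is right; at 2.4 kcal/mol the margin is over half of the median's 4.1 kcal/mol: the rule says which way the barrier shifts rather than how far. Taking this step as the case, 5.5 kcal/mol plus 4.1 kcal/mol is 9.6 kcal/mol; in the conductor-like model of acetonitrile the calculation finds 10.2 kcal/mol; the two lie 0.6 kcal/mol apart, inside the margin; the barrier in the gas phase, left as it is, lies 4.7 kcal/mol from the value computed in the conductor-like model of acetonitrile. On the same geometries the more reliable ωB97M-V/def2-TZVP gives this step a gas-phase barrier of 13.4 kcal/mol.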